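`C[c:7]1c(=O)o[cH:8][cH:4][cH:2]1.c1csc([C:6]#[CH:1])c1>>C[C@:7]12C(=O)O[C@H:8]([CH:4]=[CH:2]1)[CH:1]=[C:6]2c1cccs1`

`C[c:7]1c(=O)o[cH:8][cH:4][cH:2]1.FC(F)(F)[C:6]#[CH:1]>>C[C@@:7]12C(=O)O[C@@H:8]([CH:4]=[CH:2]1)[CH:1]=[C:6]2C(F)(F)F`

As drawn, from left to right, either reaction is a Diels-Alder reaction of a 2-pyrone with an alkyne.

Same in both reactions: the pyrone `C[c:7]1[cH:2][cH:4][cH:8]oc1=O`, a six-membered ring of five carbons and one oxygen. The ring oxygen sits between the carbonyl carbon and C8. The carbonyl carbon is bonded to C7, which carries a methyl group. Going round the ring from C7, the remaining atoms are C2, C4 and C8. The drawing has a diene here: C7-C2 and C4-C8 double, C2-C4 single, with C7 and C8 as its ends.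

The partner is a terminal alkyne with C6-C1 as its triple bond. C1 carries hydrogen, C6 carries the varied group.

Two bonds form, the same two in both members: C7-C6 and C8-C1. None breaks as drawn. Drawn bonds that change order: C7-C2 drops to a single bond, C4-C8 drops to a single bond, C2-C4 rises to a double bond, and C6-C1 goes from triple to double.

The one change is the group on C6. In the 2-thienyl member it is a five-membered sulfur ring, joined through the ring carbon next to sulfur. In the trifluoromethyl member it is a carbon bearing three fluorines. Either way it sits directly on an atom that gains a bond.

The products are bridged bicycles with C7 and C8 as bridgeheads. Three two-atom bridges link them: the ester unit, C2-C4 and C6-C1, the last two now double bonds. The varied group ends up on an alkene carbon bonded to the methyl-bearing C7.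

No lower barrier is named where the two lie within 1.0 kcal/mol; a barrier means, for both members, the height above the separated molecules; every barrier below is an electronic energy in the gas phase; no structure is optimised anew for either level: the geometries are those of B3LYP-D3(BJ)/def2-SVP. For the 2-thienyl member the barrier at B3LYP-D3(BJ)/def2-SVP is 14.1 kcal/mol, for the trifluoromethyl member it is 15.8 kcal/mol, a gap of 1.7 kcal/mol with the 2-thienyl member as the lower. The barriers at ωB97M-V/def2-TZVP are 22.1 kcal/mol for the 2-thienyl member and 20.9 kcal/mol for the trifluoromethyl member; the trifluoromethyl member's is the lower by 1.2 kcal/mol. Set against B3LYP-D3(BJ)/def2-SVP, ωB97M-V/def2-TZVP moves the 2-thienyl member's barrier by +8.0 kcal/mol and the trifluoromethyl member's by +5.1 kcal/mol; with its sign, as the trifluoromethyl member's barrier less the 2-thienyl member's, the gap reads +1.7 kcal/mol and then -1.2 kcal/mol: a move of 2.9 kcal/mol. Among 533 counted pairs that 315 reactions of the class form, barriers move by 4.6 kcal/mol in the median, gaps by 0.6 kcal/mol, each taken without its sign; in eight of ten pairs the gap moves by 1.4 kcal/mol at most; 344 of the pairs have a gap that is called at B3LYP-D3(BJ)/def2-SVP: at ωB97M-V/def2-TZVP the order is kept in 251 of these, turned round in 14 and too close to call in 79; this pair is one of those counted. Turning to a further pair of the class, carry the gap over from B3LYP-D3(BJ)/def2-SVP to ωB97M-V/def2-TZVP unchanged and allow 1.4 kcal/mol, which covers eight cases of ten; against a gap's 0.6 kcal/mol, a barrier's own median move is 4.6 kcal/mol: twice as much or more; none of these numbers says how accurate either level is. This pair's gap moves by 2.9 kcal/mol, beyond the allowance of 1.4 kcal/mol; the 2-thienyl member has the lower barrier at B3LYP-D3(BJ)/def2-SVP and the trifluoromethyl member at ωB97M-V/def2-TZVP: the order turns.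

How often such an estimate holds was counted on some computed cases of the class; for further cases it may hold less often.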